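How high is the barrier when this azide meets this alkene, and how far does that number differ from one level of theory to another?

Let us start with the drawing, before any energy: `C[Si](C)(C)[N:4]=[N+:5]=[N-:6].CC/[CH:1]=[CH:2]/C=O>>CC[C@H:1]1[N:4]([Si](C)(C)C)[N:5]=[N:6][C@@H:2]1C=O`. Read the groups off it one at a time. The azide is the chain N4, N5, N6. N4 is one end of that chain and carries the trimethylsilyl group, while N6 is the other end and carries no group at all. On the alkene, C1 bears the ethyl group and C2 bears the aldehyde group, and each of these two carbons also keeps one hydrogen. The product tells us how the ends pair up: N4 is joined to C1, and N6 is joined to C2.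

Now compare the two sides. N4-C1 forms and N6-C2 forms. N4-N5 drops to a single bond, and C1-C2 drops to a single bond. The product holds a ring of five atoms: C1, N4, N5, N6 and C2. The trimethylsilyl group is still on N4, the ethyl group on C1 and the aldehyde group on C2. The step drawn here, read from left to right, is a 1,3-dipolar cycloaddition of an azide to an alkene.

Between the two sides lies a saddle point. It and the minima on both sides were optimised at B3LYP-D3(BJ)/def2-SVP, and every other level named below is a single point on those geometries. At the saddle point the reacting atoms form a ring of five atoms. The structure is s-cis: the non-reacting carbonyl group on C2 has its oxygen on the same side of its bond to C2 as the double bond C1-C2.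

Three questions stand open. What barrier does each level give? What reaction energy does each level give? And how far does each barrier lie from the one at the geometry's own level?

Energies are given in electronic energy at B3LYP-D3(BJ)/def2-SVP in the gas phase and a barrier is counted from the separated molecules, unless something else is named. The calculation finds a 12.5 kcal/mol barrier in electronic energy above the separated molecules at B3LYP-D3(BJ)/def2-SVP in the gas phase. Next comes an 11.4 kcal/mol barrier in electronic energy above the separated molecules at B3LYP-D3(BJ)/6-31G(d)//B3LYP-D3(BJ)/def2-SVP in the gas phase. A further single point shows a 12.1 kcal/mol barrier in electronic energy above the separated molecules at PBE0-D3(BJ)/def2-SVP//B3LYP-D3(BJ)/def2-SVP in the gas phase. Another yields a 16.9 kcal/mol barrier in electronic energy above the separated molecules at PBE0-D3(BJ)/def2-TZVP//B3LYP-D3(BJ)/def2-SVP in the gas phase. The step then has a 15.8 kcal/mol barrier in electronic energy above the separated molecules at ωB97X-D/def2-SVP//B3LYP-D3(BJ)/def2-SVP in the gas phase. The barriers end with a 21.3 kcal/mol barrier in electronic energy above the separated molecules at ωB97X-D/def2-TZVP//B3LYP-D3(BJ)/def2-SVP in the gas phase.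

Now the other end of the path, taken in the same order of levels. The step as drawn has a reaction energy of -18.2 kcal/mol in electronic energy between the separate, relaxed molecules of the two sides at B3LYP-D3(BJ)/def2-SVP in the gas phase. Next stands a reaction energy of -19.8 kcal/mol in electronic energy between the separate, relaxed molecules of the two sides at B3LYP-D3(BJ)/6-31G(d)//B3LYP-D3(BJ)/def2-SVP in the gas phase. A further single point shows a reaction energy of -25.3 kcal/mol in electronic energy between the separate, relaxed molecules of the two sides at PBE0-D3(BJ)/def2-SVP//B3LYP-D3(BJ)/def2-SVP in the gas phase. Another yields a reaction energy of -19.4 kcal/mol in electronic energy between the separate, relaxed molecules of the two sides at PBE0-D3(BJ)/def2-TZVP//B3LYP-D3(BJ)/def2-SVP in the gas phase. The step then has a reaction energy of -25.5 kcal/mol in electronic energy between the separate, relaxed molecules of the two sides at ωB97X-D/def2-SVP//B3LYP-D3(BJ)/def2-SVP in the gas phase. The series ends with a reaction energy of -18.2 kcal/mol in electronic energy between the separate, relaxed molecules of the two sides at ωB97X-D/def2-TZVP//B3LYP-D3(BJ)/def2-SVP in the gas phase.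

That leaves the third question, and we keep the order of levels for it. Set against the geometry's own level, in electronic energy in the gas phase, the change from B3LYP-D3(BJ)/def2-SVP to PBE0-D3(BJ)/def2-SVP//B3LYP-D3(BJ)/def2-SVP moves the barrier, counted from the separated molecules, by 0.4 kcal/mol: the two values count as about the same. Then, in electronic energy in the gas phase, the change from B3LYP-D3(BJ)/def2-SVP to PBE0-D3(BJ)/def2-TZVP//B3LYP-D3(BJ)/def2-SVP raises the barrier, counted from the separated molecules, by 4.4 kcal/mol. Turning to the remaining pair, in electronic energy in the gas phase, the change from B3LYP-D3(BJ)/def2-SVP to ωB97X-D/def2-SVP//B3LYP-D3(BJ)/def2-SVP raises the barrier, counted from the separated molecules, by 3.3 kcal/mol. Finally, in electronic energy in the gas phase, the change from B3LYP-D3(BJ)/def2-SVP to ωB97X-D/def2-TZVP//B3LYP-D3(BJ)/def2-SVP raises the barrier, counted from the separated molecules, by 8.8 kcal/mol.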